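What could the forecaster see, and what not? It saw the structures, the bonds that change, the level and the medium. It saw no number of the calculation. I start where it started, with the reaction as drawn: `[H]/N=[C:2](/C)[CH:5]=C.C[NH:8]C>>[H]/N=[C:2](/C)[N:8](C)C.C=[CH2:5]`.

Partner A is `C[NH:8]C`, which bears H8 and N8, and partner B is `[H]/N=[C:2](/C)[CH:5]=C`, which bears C2 and C5. N8 carries H8 and two methyl groups. C2 carries a methyl group and a double bond to nitrogen, and a single bond joins it to C5, the inner carbon of a vinyl group. Four bonds are in play. N8-C2 forms and H8-C5 forms. N8-H8 breaks and C2-C5 breaks. What leaves is ethylene, and the dimethylamino group ends up on C2.

Now I follow the forecaster's reasoning. The forecaster reasoned that N8, H8, C5 and C2 must form a ring of four atoms. It reasoned that H8 would sit bent between nitrogen and carbon. The forecaster thought that N8 could lean on the imine carbon. It thought that C5 could carry some negative character. It expected the geometry of the ring to outweigh that help. The forecaster guessed one figure for the barrier. The forecaster judged the bonds traded to be close to balanced, so it expected a central transition state. It expected H8-C5 and N8-C2 to be engaged but still longer than their final values. The forecaster guessed one length for each of them.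

Now the calculation. I begin with the saddle point itself, which carries a single imaginary frequency of 698i cm-1. In that motion, H8-C5 makes up 79% of the stretching of the four forming and breaking bonds in the imaginary mode, and N8-H8 makes up 12% of the stretching of the four forming and breaking bonds in the imaginary mode.

I take the forming carbon-hydrogen bond next. The computed path ends with H8-C5 measuring 1.09 Å at the product end of the path. The calculation gives H8-C5 measuring 1.80 Å at the transition state. The forecast of 1.40 Å for H8-C5 came out 0.40 Å too short.

Now the forming carbon-nitrogen bond. The optimised path closes with N8-C2 measuring 1.39 Å at the product end of the path. The saddle geometry has N8-C2 measuring 1.58 Å at the transition state. The forecast of 1.80 Å for N8-C2 came out 0.22 Å too long.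

The breaking bonds I read one at a time. For the bond to hydrogen, I set N8-H8 measuring 1.02 Å at the reactant end of the path beside N8-H8 measuring 1.08 Å at the transition state. For the carbon-carbon bond, I set C2-C5 measuring 1.49 Å at the reactant end of the path beside C2-C5 measuring 2.30 Å at the transition state.

Lengths alone leave me unsure, so I ask how far each bond has come. The charges are IAO charges and the bond orders are of Wiberg's kind, in the IAO basis, at B3LYP-D3(BJ)/def2-SVP. The bond order of H8-C5 at the transition state, 0.16, is smaller than that of N8-C2, 0.78. The bond order of N8-H8 at the transition state, 0.68, is larger than that of C2-C5, 0.28. H8-C5 stands at 16% of its change in bond order at the transition state, and N8-C2 stands at 68% of its change in bond order. N8-H8 stands at 26% of its change in bond order, and C2-C5 stands at 73% of its change in bond order. And the path itself? The path has a single stage. On average the four forming and breaking bonds stand at 46% of their change in bond order at the transition state. The blind forecast that the transition state would be central holds: the transition state is central.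

That leaves the cost, and I commit to it last. Barriers are counted from the complex of the two partners; unless something else is named they are given in electronic energy, in the gas phase, at ωB97M-V/def2-TZVP//B3LYP-D3(BJ)/def2-SVP. I look at the two partners. The electronic distortion energy of partner B at B3LYP-D3(BJ)/def2-SVP in the gas phase, 95.2 kcal/mol, is larger than that of partner A, 6.1 kcal/mol. Then the whole balance: the 6.1 kcal/mol of electronic energy to distort partner A, the 95.2 kcal/mol of electronic energy to distort partner B and the electronic interaction energy of -32.5 kcal/mol between them add up to the barrier of 68.8 kcal/mol in electronic energy above the separated molecules at B3LYP-D3(BJ)/def2-SVP in the gas phase. The climb I set out to find is a barrier in electronic energy above the complex of the two partners at ωB97M-V/def2-TZVP//B3LYP-D3(BJ)/def2-SVP in the gas phase that comes to 75.2 kcal/mol. The blind forecast of 50.0 kcal/mol for the barrier in electronic energy above the complex of the two partners at ωB97M-V/def2-TZVP//B3LYP-D3(BJ)/def2-SVP in the gas phase came out 25.2 kcal/mol too low.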